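`O=[c:1]1[o:8][c:9](-c2cccc(Cc3ccccc3)c2)[n:2][s:4]1`

Let us begin with the bonds to be made and broken: the four to keep your eye on are C9-O8, S4-C1, C9-N2 and C1-O8, all of them in this reaction as drawn: `O=[c:1]1[o:8][c:9](-c2cccc(Cc3ccccc3)c2)[n:2][s:4]1>>O=[C:1]=[O:8].c1ccc(Cc2cccc([C:9]#[N+:2][S-:4])c2)cc1`. The step drawn here, read from left to right, is a loss of carbon dioxide from a 1,3,4-oxathiazol-2-one to a nitrile sulfide.

What do you have on the left? One molecule with three rings: two benzene rings and one five-membered ring built from two carbons, one oxygen, one nitrogen and one sulfur. Walk round that five-membered ring with me. C1 carries a carbonyl oxygen outside the ring and is bonded to O8 and to S4. From O8 you go on to C9, from C9 to N2, from N2 to S4, and from S4 back to C1.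

And on the right? Two molecules. One is carbon dioxide, and it holds C1, O8 and the carbonyl oxygen that C1 carried all along. The other is the nitrile sulfide, a chain of C9, N2 and S4. There, C9 and N2 are joined by a triple bond, N2 has a formal positive charge, and S4 stands at the end of the chain with a formal negative charge.

Which bonds have to go? Two of them: C9-O8 breaks, and S4-C1 breaks. With both gone, the ring is open and falls into the two molecules on the right. Does a bond form between atoms that were apart? The drawing has none. The remaining changes lie in bonds that are already there: C1-O8 rises to a double bond, and C9-N2 rises to a triple bond. The nitrogen-sulfur bond stands as a single bond on both sides.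

What does this step carry at its reacting atoms? Look at C9. It bears a phenyl ring, and that phenyl ring has a benzyl group in its meta position, so a methylene carbon links the two benzene rings. This whole group stays on C9 and ends up on the nitrile carbon of the product. The other four ring atoms bear no such group: C1 has its carbonyl oxygen, while O8, N2 and S4 carry no substituent at all.

Now, how far along the path from the ring to the two products does the saddle point stand?

A bond's progress is the share made of its change in Wiberg bond order from end to end of the path; the energies, electronic, in the gas phase, at B3LYP-D3(BJ)/def2-SVP, count from the minimum at the reactant end of the path. 33.5 kcal/mol up to the saddle point, +8.3 kcal/mol from end to end of the path. The saddle point has C9-O8 at 2.05 Å (bond order 0.27) and S4-C1 at 2.19 Å (bond order 0.53). The 44 steps of its class, computed alike, have a median of 62% for how far the two breaking bonds have come at the saddle point, and eight of ten lie between 61% and 63%; here it is 62% on the mean: this step lies at that median. Halved at the median of their reaction energies, +8.6 kcal/mol, these steps show a median of 62% at the saddle points of the less uphill half and of 62% in the other half: within a point of each other: in this class the two halves do not part; this step is of the less uphill half. Three classes computed alike, in the order of their median reaction energies, each with that median and with the median of how far the bonds have come at its saddle points: a 1,3-dipolar cycloaddition of a nitrile ylide to an alkene, 166 steps: -61.9 kcal/mol, 23%; a six-electron ring closure of a dienylketene to a cyclohexa-2,4-dienone, 94 steps: -28.2 kcal/mol, 28%; this step's class, 44 steps: +8.6 kcal/mol, 62%. In 100 of every 100 steps of this step's class the bond that stands in C9-O8's place is further along at the saddle point than the one in S4-C1's, in 0 the other way round; in 0 the two are level or no call can be made; in this step C9-O8 is the further along. A next step of this step's class has one point to allow for around the class's median: eight of ten or more of its steps keep within that. With the geometries unchanged, a better level, ωB97M-V/def2-TZVP, gives this step a barrier of 41.0 kcal/mol. ωB97M-V/def2-TZVP also gives this step a reaction energy of +17.1 kcal/mol, though it may overshoot there. At ωB97M-V/def2-TZVP the median reaction energy for this step's class would be about +18 kcal/mol in place of +8.6 kcal/mol. At ωB97M-V/def2-TZVP the median reaction energy for the 1,3-dipolar cycloaddition of a nitrile ylide to an alkene would be about -70 kcal/mol in place of -61.9 kcal/mol.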